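`C/[N+:9]([CH2-:5])=[CH:6]/[C:4](C)=O.CO[CH:1]=[CH2:8]`

On C6 of the dipole `[CH2-:5]/[N+:9](C)=[CH:6]\[C:4](C)=O` sits an acetyl group, and on C6 of the dipole `[CH2-:5]/[N+:9](C)=[CH:6]\C` sits a methyl group. The other end of each dipole, C5, is a methylene end, and the middle atom N9 bears a methyl group. The partner in both reactions is `[CH2:8]=[CH:1]OC`, whose C1 carries the methoxy group and whose C8 is a methylene end. For the acetyl member the reaction is drawn as `C/[N+:9]([CH2-:5])=[CH:6]/[C:4](C)=O.CO[CH:1]=[CH2:8]>>CO[C@@H:1]1[C@@H:6]([C:4](C)=O)[N:9](C)[CH2:5][CH2:8]1`. Two bonds form, C6-C1 and C5-C8, and a ring of five atoms closes. The group that varies stands directly on an atom that gains a bond.

What should this change do to the barrier? The forecaster reasoned that the alkene would feed its high-lying filled orbital into the empty orbital of the dipole. The reaction should run faster the more electron-poor the dipole is. The forecaster expected the acetyl group to pull that empty orbital down, and it thought the methyl group would push it up. The forecaster concluded that the acetyl member would have the lower barrier by a clear gap.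

Energies are given in electronic energy at ωB97M-V/def2-TZVP//B3LYP-D3(BJ)/def2-SVP in the gas phase and a barrier is counted from the separated molecules, unless something else is named. The blind forecast that the acetyl member would have the lower barrier does not hold: the barrier in electronic energy above the separated molecules at ωB97M-V/def2-TZVP//B3LYP-D3(BJ)/def2-SVP in the gas phase for the acetyl member, 6.5 kcal/mol, is higher than that for the methyl member, 4.6 kcal/mol. As to the size of the gap, the blind forecast of 4.0 kcal/mol for the gap by which the acetyl member would lie below the other, both barriers taken in electronic energy above the separated molecules at ωB97M-V/def2-TZVP//B3LYP-D3(BJ)/def2-SVP in the gas phase, came out 5.9 kcal/mol too large. The calculation finds that the barrier in electronic energy above the separated molecules at ωB97M-V/def2-TZVP//B3LYP-D3(BJ)/def2-SVP in the gas phase of the methyl member lies 1.9 kcal/mol below that of the acetyl member.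

What happens at each transition state? By bond order is meant the Wiberg bond order in the IAO basis, at B3LYP-D3(BJ)/def2-SVP. The group that varies stands on C6. The bond to ask about next is C6-C1, and the share of its change in bond order that C6-C1 has made at the transition state of the methyl member, 26%, is larger than that at the transition state of the acetyl member, 19%.

And at the other end of the dipole? There the share of its change in bond order that C5-C8 has made at the transition state of the acetyl member, 41%, is larger than that at the transition state of the methyl member, 28%. Member by member, at the transition state of the acetyl member, C6-C1 is less advanced than C5-C8, while C5-C8 and C6-C1 are about equally far along at the transition state of the methyl member.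

How do the two bonds compare as a pair? For the pair, the mean share of their change in bond order that the two forming bonds have made at the transition state of the acetyl member, 30%, and that at the transition state of the methyl member, 27%, are about the same. The transition state is early in both members.

How evenly do they change? The synchronicity at the transition state of the acetyl member, 0.64, is smaller than that at the transition state of the methyl member, 0.97.

Where does the step end? As computed, the reaction energy in electronic energy between the separate, relaxed molecules of the two sides at ωB97M-V/def2-TZVP//B3LYP-D3(BJ)/def2-SVP in the gas phase for the methyl member, -68.4 kcal/mol, is lower than that for the acetyl member, -54.4 kcal/mol. A second pair of barriers comes with the geometries: the barrier in electronic energy above the separated molecules at B3LYP-D3(BJ)/def2-SVP in the gas phase for the acetyl member, 1.7 kcal/mol, and that for the methyl member, 0.9 kcal/mol, are about the same.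

Does the progress of C5-C8 at the transition state go along with the barrier here?

In this pair the lower barrier in electronic energy above the separated molecules at ωB97M-V/def2-TZVP//B3LYP-D3(BJ)/def2-SVP in the gas phase goes with the smaller share of its change in bond order that C5-C8 has made at the transition state.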